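What barrier does this step have to cross? Let us climb to that answer from the drawing: `[Rh+2:3]<-1<-2<-3<-4(<-[c]5([c]1([c]2([c]4(C)[c-]53C)C)C)C)(<-[n:4]1c(-c2[cH:1]n([C@@H]3C(N4[C@@H]3SC([C@@H]4C(=O)O)(C)C)=O)nn2)cccc1)[O:2]C(C)=[O:6]>>[Rh+2:3]<-1<-2<-3<-4<-5([c:1]6n(nnc6-c6[n:4]5cccc6)[C@H]5[C@@H]6N([C@H](C(S6)(C)C)C(O)=O)C5=O)(<-[O:2]=C([OH:6])C)<-[c-]5([c]1([c]2([c]4(C)[c]35C)C)C)C`

OrbMol v2 (a neural network potential) supplied geometries and energies.

Begin on the organic ligand. A pyridine ring reaches Rh3 through N4, and the ring carbon beside N4 carries a triazole ring. In that triazole, C1 bears H1, and the nitrogen beside C1 carries a fused lactam with a sulfur ring and a carboxylic acid.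

As drawn, the step is a metalation of an aromatic carbon by rhodium, with the proton passed to a bound carboxylate.

How do we read the marks around the metal? Arrows in the drawing mark ligand atoms that lend electrons to the metal, and neighbouring carbons with arrows are held side-on as one unit. What else sits on Rh3? At the start Rh3 holds pentamethylcyclopentadienyl and acetate. O2 is the acetate oxygen on the metal, and O6 is its partner oxygen.

Which atoms move? As drawn, Rh3-C1 and H1-O6 form, and C1-H1 breaks. Where does C1 stand before anything happens? At the start C1 touches Rh3, although the drawing gives no bond.

Now follow the atoms along the path. At the outset Rh3-C1 is 2.61 Å, at the top 2.29 Å, at the finish 2.07 Å. C1-H1 is 1.10 Å at the outset and 1.35 Å at the top. H1-O6 is 1.27 Å at the top and 0.98 Å at the finish. Those three distances carry the proton from carbon to oxygen.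

What of the other contacts on the metal? Rh3-N4 keeps the value 2.13 Å from start to end. Rh3-O2 goes from 2.06 Å at the outset to 2.10 Å at the top and to 2.17 Å at the finish.

And the angles? The angle C1-H1-O6 is 173° at the top. The angle O2-Rh3-C1 measures 96° at the top, and the angle N4-Rh3-C1 is 77° at the top and 78° at the finish.

Then come the energies, and first their origin. OrbMol v2 was fitted to ωB97M-V/def2-TZVPD, and a small network trained at that level on like steps corrected its electronic energies. What do they leave out? Electronic energies contain no zero-point energy, while a hydrogen moves in this step.

Counting starts at the starting form, in gas-phase electronic energy.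

Here, then, is the answer to your question: the step has to cross a 6.3 kcal/mol barrier.

A single initial conformer stands behind the barrier.

Which form serves as the zero? The barrier is counted from the form with one free carboxylate arm, not from the chelate. And the far side of the top? The step ends 6.1 kcal/mol below its start, and the finish faces an activation barrier of 12.4 kcal/mol for the way back.

What frames the model? The complex is a singly charged cation, computed without a counterion.

The other steps of the cycle were left out.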